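Before anything is claimed, the step has to stand on the page: `F[C:5](=[CH2:8])/[CH:1]=[C:7](/F)[CH3:4]>>F/[C:5]([CH3:8])=[CH:1]/[C:7](F)=[CH2:4]`.

On seeing these structures the forecaster thought that H4 could pass from the methyl carbon C4 to the methylene end C8 while the double bonds would move along the chain. What can anyone read off without a calculation? The chain runs C8, C5, C1, C7, C4, with one fluorine on C5 and one on C7. The H4-C8 bond forms and the H4-C4 bond breaks.

The step drawn here, read from left to right, is a [1,5]-sigmatropic hydrogen shift.

The molecules on the two sides of this step are the same, though atoms have changed places: the step is degenerate.

What would somebody with only these structures conclude about the saddle point? The forecaster reasoned that the two equal sides would place the transition state at the midpoint by symmetry. It reasoned that H4 would be shared equally between C4 and C8. The two bonds to H4 should have equal lengths, with each stretched past a normal carbon-hydrogen bond. The forecaster concluded that the transition state would be central.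

And the height of the climb? The forecaster argued that a carbon-hydrogen bond would have to be partly broken at the top. It thought that the diene would have to take up a less favourable shape to bring C4 and C8 close. With fluorine on the inner carbons C5 and C7, the barrier should stay where it would be for the parent diene and might be slightly raised.

Each of those claims can be tested. What has to be known first is whether anything stands between the two sides. The path has a single stage, and the saddle point carries a single imaginary frequency of 1584i cm-1.

Does that saddle point hold H4 between the two carbons? Distances answer this, and each distance needs a reference. For the bond being given up, the reference is H4-C4 measuring 1.10 Å at the reactant end of the path. Next comes H4-C4 measuring 1.45 Å at the transition state. The forecast of 1.42 Å for H4-C4 proved 0.03 Å too short, which counts as a hit. The bond being made has its reference on the other side of the step, H4-C8 measuring 1.10 Å at the product end of the path. Opposite it stands H4-C8 measuring 1.44 Å at the transition state. The forecast of 1.42 Å for H4-C8 proved 0.02 Å too short, which counts as a hit. Set beside each other, H4-C8 at the transition state, 1.44 Å, and H4-C4, 1.45 Å, are about the same.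

A distance says where atoms sit, and the question now is how much bonding they share. The charges are IAO charges and the bond orders are of Wiberg's kind, in the IAO basis, at B3LYP-D3(BJ)/def2-SVP. Around the travelling hydrogen, the optimised structure has H4-C8 with a bond order of 0.46 at the transition state and H4-C4 with a bond order of 0.45. What of the carbon chain, where the drawing moves the double bonds? On the C4 side stand C4-C7 with a bond order of 1.35 and C7-C1 with a bond order of 1.41. On the C8 side stand C5-C8 with a bond order of 1.35 and C1-C5 with a bond order of 1.40.

Where does charge sit during the transfer, and does the hydrogen carry any with it? The travelling atom has 0.16 e on H4 at the reactant end of the path and 0.16 e on H4 at the transition state. At the C4 end stand -0.42 e on C4 at the reactant end of the path and -0.42 e on C4 at the transition state. At the C8 end stand -0.37 e on C8 at the reactant end of the path and -0.42 e on C8 at the transition state.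

How far has each bond come along its own change? H4-C8 stands at 48% of its change in bond order, and H4-C4 stands at 52% of its change in bond order. The two forming and breaking bonds have made 50% of their change in bond order on average, with a synchronicity of 0.96 at the transition state. What does the motion over the saddle point say, bond by bond? Of the stretching of the two forming and breaking bonds in the imaginary mode, H4-C8 makes up 50%, and of the stretching of the two forming and breaking bonds in the imaginary mode, H4-C4 makes up 50%. Along the path H4-C4 and H4-C8 change together, and H4-C4 and H4-C8 are about equally far along at the transition state. The blind forecast that the transition state would be central holds: the transition state is central.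

That leaves the energy, and its frame has to be fixed before any number. Here the level is ωB97M-V/def2-TZVP//B3LYP-D3(BJ)/def2-SVP in the gas phase, energies are told in electronic energy and a barrier is measured from the reactant at its lowest located minimum, save where something else is named. Do the two sides of the step differ in energy? The calculation gives a reaction energy that comes to 0.0 kcal/mol in electronic energy between the reactant and the product, each at its lowest located minimum at ωB97M-V/def2-TZVP//B3LYP-D3(BJ)/def2-SVP in the gas phase.

Could a surrounding medium move the climb? Going from the gas phase to the SMD (solvation model based on density) continuum model of acetonitrile at B3LYP-D3(BJ)/def2-SVP, in electronic energy, moves the barrier, counted from the reactant at its lowest located minimum, by 0.1 kcal/mol: the two values count as about the same. Going from the gas phase to the SMD (solvation model based on density) continuum model of toluene at B3LYP-D3(BJ)/def2-SVP, in electronic energy, moves the barrier, counted from the reactant at its lowest located minimum, by 0.0 kcal/mol: the two values count as about the same.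

How much depends on the choice of functional, and what is the height of the climb itself? The barrier in electronic energy above the reactant at its lowest located minimum in the gas phase, always with the saddle point and the minima on both sides as optimised at B3LYP-D3(BJ)/def2-SVP, comes to 37.2 kcal/mol at B3LYP-D3(BJ)/def2-SVP, 40.1 kcal/mol at M06-2X/def2-TZVP, 35.4 kcal/mol at PBE0-D3(BJ)/def2-SVP, 35.5 kcal/mol at PBE0-D3(BJ)/def2-TZVP and 39.6 kcal/mol at ωB97M-V/def2-TZVP. The blind forecast of 38.0 kcal/mol for the barrier in electronic energy above the reactant at its lowest located minimum at ωB97M-V/def2-TZVP//B3LYP-D3(BJ)/def2-SVP in the gas phase proved 1.6 kcal/mol too low, which counts as a hit.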